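On seeing `N/[CH:5]=[C:2](/N)[CH:3]=[CH2:4]` set beside `N[CH:5]1[CH2:4][CH:3]=[C:2]1N`, the forecaster thought of a thermal electrocyclic closure of a conjugated diene. As drawn, the chain runs C5, C2, C3, C4, with one amino group on C5 and another on C2. The two ends of this chain must meet, so a ring of four carbon atoms closes in the product. C5-C4 forms. C2-C5 drops to a single bond, C2-C3 rises to a double bond, and C3-C4 drops to a single bond. C5 and C4 end as saturated ring carbons.

The forecaster reasoned that such a closure would proceed by a conrotatory twist of the terminal carbons. It reasoned that the step should be endothermic, since a small ring with one conjugated double bond fewer would replace an extended conjugated system. The forecaster argued that both amino groups would conjugate with the open diene and would give the reactant extra delocalization. In the forecaster's view the amino group on C5 would give up that conjugation once C5 became saturated, while the one on C2 was expected to keep part of it. The forecaster concluded that the transition state would already have to sacrifice part of the delocalization, and that the barrier should therefore stand above that of an unsubstituted diene. For the geometry, the forecaster pictured terminal carbons still pyramidalizing, and it expected a long forming distance at the saddle point. An endothermic step should push the transition state somewhat toward the product, the forecaster thought, but it judged that the long distance argued for calling it central.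

The calculation locates a saddle point in which the reacting atoms form a ring of four atoms, with a single imaginary frequency of 611i cm-1, and the path runs in one stage. The geometric question concerns the new bond, and the optimised structures have C5-C4 at 2.26 Å at the transition state and C5-C4 at 1.58 Å at the product end of the path. On that distance, the blind forecast of 2.15 Å for C5-C4 at the transition state is 0.11 Å shorter than the calculated value and counts as a hit.

How far the bonding has been reorganised at this point is a matter of bond orders, and here bond orders are Wiberg bond orders in the IAO basis and charges are IAO charges, at B3LYP-D3(BJ)/def2-SVP. The saddle point shows C5-C4 with a bond order of 0.53 at the transition state, and C5-C4 has covered 52% of the way to its product bond order. Along the rest of the chain the analysis gives C2-C5 with a bond order of 1.20, C2-C3 with a bond order of 1.50 and C3-C4 with a bond order of 1.35. The charges on the two termini can be set side by side at the two points of the path. C5 carries a charge of -0.08 e on C5 at the reactant end of the path and a charge of -0.04 e on C5 at the transition state. For C4 the corresponding entries are a charge of -0.32 e on C4 at the reactant end of the path and a charge of -0.32 e on C4 at the transition state. Regarding the place of the saddle point along the path, the blind forecast that the transition state would be central holds: the saddle point is central.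

The energies remain, and for them the level is ωB97M-V/def2-TZVP//B3LYP-D3(BJ)/def2-SVP in the gas phase and the energies are given in electronic energy, unless something else is named; a barrier is counted from the minimum at the reactant end of the path. Between the open diene and the ring, the computed path has a 2.6 kcal/mol reaction energy in electronic energy between the minima at the two ends of the path at ωB97M-V/def2-TZVP//B3LYP-D3(BJ)/def2-SVP in the gas phase. The climb to the saddle point comes out as a 46.2 kcal/mol barrier in electronic energy above the minimum at the reactant end of the path at ωB97M-V/def2-TZVP//B3LYP-D3(BJ)/def2-SVP in the gas phase. The blind forecast of 43.0 kcal/mol for the barrier in electronic energy above the minimum at the reactant end of the path at ωB97M-V/def2-TZVP//B3LYP-D3(BJ)/def2-SVP in the gas phase lies 3.2 kcal/mol under the calculated value.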